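Start with what sits on and next to the reacting atoms in the reaction as drawn: `O=c1o[cH:8][cH:3][c:4](-c2ccccc2)[cH:6]1.OC[C:1]#[CH:7]>>O=C1O[C@H:8]2[CH:3]=[C:4](c3ccccc3)[C@@H:6]1[C:1](CO)=[CH:7]2`. As drawn, from left to right, this step is a Diels-Alder reaction of a 2-pyrone with an alkyne.

The pyrone is `O=c1[cH:6][c:4](-c2ccccc2)[cH:3][cH:8]o1`, a six-membered ring of five carbons and one oxygen, with a phenyl group on the ring. Its partner, the alkyne, is `[CH:7]#[C:1]CO`. On the pyrone, the reacting atoms are C6 and C8, and each carries one hydrogen. C8 is bonded directly to the ring oxygen. C6 is bonded to the carbonyl carbon of the ring, and its neighbour on the other side, C4, carries the phenyl group. C3 carries a hydrogen and stands between C4 and C8. On the alkyne, the reacting atoms are C1 and C7, joined by the triple bond. C1 carries the hydroxymethyl group, and C7 is the terminal carbon, with one hydrogen.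

The product side is a single molecule, `O=C1O[C@@H:8]2[CH:7]=[C:1](CO)[C@H:6]1[C:4](c1ccccc1)=[CH:3]2`. Two bonds form: C6-C1 and C8-C7. No bond breaks as drawn. In the former pyrone ring, C6-C4 drops to a single bond, C3-C8 drops to a single bond, and C4-C3 rises to a double bond. C1-C7, a triple bond in the alkyne, is drawn as a double bond in the product. C6 and C8 are now bridgeheads linked by three bridges: C4 and C3; C1 and C7; the carbonyl carbon and the ring oxygen. C6, C4, C3, C8, C7 and C1 make up a new six-membered ring of carbon atoms.

Each reaction energy is taken between the separate, relaxed molecules of the two sides; only the level of the energy changes: the geometries are those of B3LYP-D3(BJ)/def2-SVP; all energies are electronic energies in the gas phase. The reaction energy of this step is -33.6 kcal/mol at B3LYP/def2-SVP, -42.6 kcal/mol at B3LYP-D3(BJ)/def2-SVP; that is a shift of -9.0 kcal/mol. Among the 389 steps counted for this class, the median shift is -9.0 kcal/mol and eight of ten fall between -10.6 kcal/mol and -7.8 kcal/mol; among those counted, this step lies inside that span. On a further step of the class, the reaction energy at B3LYP-D3(BJ)/def2-SVP is estimated as the one at B3LYP/def2-SVP less 9.0 kcal/mol, give or take 1.6 kcal/mol, that span's farthest reach from its median; that margin is on the change of level alone. On this step -33.6 kcal/mol less 9.0 kcal/mol gives -42.6 kcal/mol, which is the value computed at B3LYP-D3(BJ)/def2-SVP to the tenth.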